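The reactant end of the path holds two partners, and the drawing says what they are: `O=C1CC[N+:3](=[CH2:2])[N-:6]1.C=CC[CH:8]=[CH2:4]>>C=CC[C@H:8]1[CH2:2][N:3]2CCC(=O)[N:6]2[CH2:4]1`. The step drawn here, read from left to right, is a 1,3-dipolar cycloaddition of an azomethine imine to an alkene.

Start with the left partner, `O=C1CC[N+:3](=[CH2:2])[N-:6]1`. Its ring has five members, among them a carbonyl carbon and two methylene carbons. N3 and N6 are the two ring nitrogens, and they are bonded to each other. N3 carries the positive charge and a double bond to C2, a methylene carbon outside the ring. N6 carries the negative charge and is bonded to the carbonyl carbon.

Now the right partner, `C=CC[CH:8]=[CH2:4]`. It is an open chain of five carbons with a double bond at each end. The double bond between C8 and C4 takes part in the step. C8 also bears the allyl group, whose own double bond carries no label and stands unchanged in the product.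

Reading across the arrow, two bonds form: C2-C8 and N6-C4. C2-N3 drops to a single bond, and C8-C4 drops to a single bond. That leaves C2 joined to N3 and C8, and C4 joined to N6 and C8. The product, `C=CC[C@H]1CN2CCC(=O)N2C1`, has two five-membered rings that share the nitrogen-nitrogen bond, and it carries no formal charges. The allyl group stays on the new ring, and the drawing gives that ring carbon a defined configuration.

A word on the numbers to come. The level is B3LYP-D3(BJ)/def2-SVP in the gas phase, the energies are given in electronic energy and a barrier is counted from the complex of the two partners, unless something else is named. The bond orders are of Wiberg's kind, in the IAO basis.

Now to the path itself. The pairs to watch are C2 with C8 and N6 with C4. In the calculation, once 3% of the stretch of the path in which the bonds change lies behind, the electronic energy at B3LYP-D3(BJ)/def2-SVP in the gas phase has come to 5.5 kcal/mol above the complex of the two partners; C2-C8 measures 2.83 Å (bond order 0.05), N6-C4 measures 2.64 Å (0.06).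

Where does the transition state lie on this stretch? 48% of the stretch of the path in which the bonds change lies before the transition state. How high does it stand? The step has a barrier of 15.3 kcal/mol at B3LYP-D3(BJ)/def2-SVP in the gas phase, in electronic energy, above the complex of the two partners. Beside it stands a barrier of 18.6 kcal/mol at ωB97M-V/def2-TZVP//B3LYP-D3(BJ)/def2-SVP in the gas phase, in electronic energy, above the complex of the two partners. How far have the two forming bonds come at that point? At the transition state the two forming bonds stand, on average, at 37% of their change in bond order; under 40% counts as early and over 60% as late, so it is early; the per cent of the stretch measures something else, the place on the way. The path runs in one stage.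

Now look at C2-C8 and N6-C4 once more. Once 100% of the stretch of the path in which the bonds change lies behind, the electronic energy at B3LYP-D3(BJ)/def2-SVP in the gas phase has come to 20.5 kcal/mol below the complex of the two partners; C2-C8 measures 1.57 Å (bond order 0.96), N6-C4 measures 1.58 Å (0.91). At 100% of that stretch the path is not yet at its end: the energy there lies 13.3 kcal/mol above the minimum at the product end of the path. For the whole step, the calculation gives a reaction energy of -33.8 kcal/mol at B3LYP-D3(BJ)/def2-SVP in the gas phase, in electronic energy, between the minima at the two ends of the path.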